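Let us read this step group by group, straight from the drawing: `CS[C:5](=[S:3])[O:1][C@@:2]1(C(=O)N(C)C)CC[CH2:9]1>>CS[C:5]([SH:3])=[O:1].CN(C)C(=O)[C:2]1=[CH:9]CC1`. As drawn, from left to right, this step is a Chugaev elimination.

What sits on C2? You see the dimethylamide group and O1, and C2 also belongs to a four-membered carbon ring. Its ring neighbour C9 is a methylene carbon, and H9 is one of its two hydrogens. Now follow O1 outward: it links C2 to C5, which carries S3 as a doubly bonded sulfur and also a methylthio group. The left side is therefore one molecule, a xanthate ester of a cyclobutanol.

And the right side? You have two molecules. One is a cyclobutene with the dimethylamide group on C2. In the other, C5 carries O1 as a carbonyl oxygen, the methylthio group and S3, which now bears the former H9.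

Which bonds change? H9-S3 forms, H9-C9 breaks and C2-O1 breaks, so H9 passes from C9 to S3. C9-C2 rises to a double bond, O1-C5 rises to a double bond, and C5-S3 drops to a single bond. At the transition state the reacting atoms form a ring of six atoms.

The geometries come from B3LYP-D3(BJ)/def2-SVP and stay the same at both levels; all energies are electronic energies in the gas phase; reaction energies are differences between the separate, relaxed molecules of the two sides.

This step's reaction energy reads 17.0 kcal/mol at B3LYP-D3(BJ)/def2-SVP and 10.5 kcal/mol at B3LYP-D3(BJ)/def2-TZVP: a shift of -6.5 kcal/mol.

Over 148 counted steps of this class, the median shift is -5.9 kcal/mol, with eight of ten between -7.3 kcal/mol and -5.0 kcal/mol; among those counted, this step lies inside that span.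

With a further step of this class in hand, the class's rule gives its reaction energy at B3LYP-D3(BJ)/def2-TZVP as the one at B3LYP-D3(BJ)/def2-SVP less 5.9 kcal/mol, with a margin of 1.4 kcal/mol, as far as that span reaches from the median; such a margin covers the move from one level to the other and says nothing of the error left at the second.

This step by the rule: 17.0 kcal/mol less 5.9 kcal/mol comes to 11.1 kcal/mol, where B3LYP-D3(BJ)/def2-TZVP gives 10.5 kcal/mol, a gap of 0.6 kcal/mol, inside the margin.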